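In `CCOc1cc[c:3]([N:7]=[N+:1]=[N-:8])[n:5]c1>>CCOc1cc[c:3]2[n:7][n:1][n:8][n:5]2c1` one bond has to be made, N5-N8, and none has to be broken outright; C3-N7 and N1-N8 stay in place and change in bond order. Look at the starting material `CCOc1cc[c:3]([N:7]=[N+:1]=[N-:8])[n:5]c1`: a six-membered ring of five carbons and one nitrogen, with two groups on it. The ethoxy group stands on the ring carbon across from C3, and no bond at it changes. C3 carries the azide and is the direct neighbour of the ring nitrogen N5. The azide is a chain of three nitrogens: N7 is bonded to C3, N1 is the middle atom, and N8 is the free end. As drawn, N1 bears a formal plus charge and N8 a formal minus charge. N5 has its two ring neighbours, C3 and a ring carbon bearing hydrogen, and nothing else. Walking from N5 through C3, N7 and N1 brings you to N8, so a bond between the two ends of that walk closes a ring.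

Now the product `CCOc1cc[c:3]2[n:7][n:1][n:8][n:5]2c1`. It holds the same atoms as the azide, with nothing added and nothing taken away, so one molecule turns into an isomer of itself. As drawn, a five-membered ring of one carbon and four nitrogens is fused to the six-membered ring, and the two rings share C3 and N5. The product is drawn with no formal charges. N5 now has three ring bonds, to C3, to the ring carbon and to N8. The ethoxy group stands where it stood. For anyone making this fused ring, the practical question is how high the barrier to that closure is.

Each number in a solvent rests on single points at the gas-phase geometries, in electronic energy at B3LYP-D3(BJ)/def2-SVP, and is set against the gas phase; the barrier is counted from the minimum at the reactant end of the path; up to 0.5 kcal/mol counts as about the same. In the calculation the ring closure has a barrier of 20.9 kcal/mol in the gas phase. For acetonitrile, the conductor-like model lowers the barrier by 1.7 kcal/mol; SMD lowers it by 2.5 kcal/mol. For toluene, the conductor-like model lowers the barrier by 0.9 kcal/mol; SMD lowers it by 1.6 kcal/mol. Acetonitrile leaves the barrier 0.8 kcal/mol below where toluene leaves it, both in the conductor-like model. The charges are IAO charges. The labelled atoms are C3 and N5 of the six-membered ring and the azide nitrogens N7, N1 and N8, and at them N5-N8 forms and C3-N7 and N1-N8 change in bond order. At the transition state the labelled atoms bear 0.37 e less charge, signs aside, than at the reactant end of the path. Take 100 steps computed alike whose labelled atoms bear over 0.10 e less charge, signs aside, at the transition state: acetonitrile in the conductor-like model lowers the barrier in 31 of them, leaves it about the same in 35 and raises it in 34; this step is among the 31 with the lower barrier; in SMD acetonitrile lowers this step's barrier.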